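`CC[C@:3]1(c2cccc(Cl)c2)[CH2:6][C:9](=O)[O:7]1`

What happens to this four-membered lactone, and how high is the barrier for it?

Start with what sits on the ring. C3 carries an ethyl group and a phenyl ring with a chlorine meta to the point of attachment, and it is also bonded to the ring oxygen O7 and to the methylene carbon C6. C6 bears only its two hydrogens and links C3 to C9. C9 is the carbonyl carbon of the lactone: it holds its own doubly bonded oxygen and closes the ring through O7. The reactant therefore holds a four-membered ring of three carbons and one oxygen, and its quaternary ring carbon, with four different groups, is a stereocentre as drawn.

The reaction as drawn is `CC[C@:3]1(c2cccc(Cl)c2)[CH2:6][C:9](=O)[O:7]1>>CC[C:3](c1cccc(Cl)c1)=[O:7].O=[C:9]=[CH2:6]`.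

Read across the arrow and the ring is gone. Two bonds break in the same step, C6-C3 and O7-C9, and these two ring bonds share no atom. The other two ring bonds, C6-C9 and C3-O7, stay in place and change their order. C6-C9 rises to a double bond. Its two carbons, with the carbonyl oxygen still on C9, leave as the ketene `C=C=O`. C3-O7 rises to a double bond. C3 keeps its ethyl group and its chlorophenyl ring and becomes the carbonyl carbon of the ketone `CCC(=O)c1cccc(Cl)c1`, which has no stereocentre. Every atom of the lactone ends up in one of these two molecules.

How high is the barrier for a step that changes these four bonds?

Each number in a solvent rests on single points at the gas-phase geometries, in electronic energy at B3LYP-D3(BJ)/def2-SVP, and is set against the gas phase; the barrier is counted from the minimum at the reactant end of the path; up to 0.5 kcal/mol counts as about the same. For this ring opening to ketone and ketene, the calculation finds a barrier of 48.4 kcal/mol in the gas phase. With the conductor-like model, acetonitrile leaves the barrier unchanged to the tenth of a kcal/mol; toluene leaves it unchanged to the tenth of a kcal/mol: both count as about the same as in the gas phase. With SMD, acetonitrile raises the barrier by 0.4 kcal/mol; toluene raises it by 0.5 kcal/mol: both count as about the same as in the gas phase. For each solvent the two continuum models, the conductor-like one and SMD, give barriers within 0.5 kcal/mol of each other.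

The charges are IAO charges. The labelled atoms are the four ring atoms as drawn, C3, C6, C9 and O7: C6-C3 and O7-C9 break, and C6-C9 and C3-O7 each rise to a double bond. At the transition state the labelled atoms bear 0.17 e more charge, signs aside, than at the reactant end of the path. Of every 100 steps computed alike whose labelled atoms bear over 0.10 e more charge, signs aside, at the transition state, acetonitrile in the conductor-like model lowers the barrier in 71, leaves it about the same in 20 and raises it in 9: this step is one of the 20 with about the same barrier; in SMD acetonitrile leaves this step's barrier about the same.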